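Question: how high is the barrier of the step `C[C-:7](C)/[NH+:3]=[N:9]\N.O[CH3:1]>>C[C:7](C)([NH:3][NH:9]N)[CH2:1]O`, and how does that number depend on the level at which it is evaluated?

Answer. Read the structures as drawn. In `C[C-:7](C)/[NH+:3]=[N:9]\N` the carbon C7 carries two methyl groups and a formal negative charge; its neighbour N3 carries one hydrogen and a formal positive charge and is drawn with a double bond to N9, which in turn bears an amino group. The partner `O[CH3:1]` offers a carbon, C1, that holds a hydroxyl group and the hydrogen H1. In the product `C[C:7](C)([NH:3][NH:9]N)[CH2:1]O` C7 is joined to C1, and the former H1 sits on N9. So C7-C1 forms, N9-H1 forms and C1-H1 breaks, all in the same step, and the hydroxymethyl group ends up on the carbon that already has the two methyl groups.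

The saddle point and the minima on both sides of it were optimised at B3LYP-D3(BJ)/def2-SVP; every other level is a single point on those geometries. As a convention, energies are given in electronic energy at B3LYP-D3(BJ)/def2-SVP in the gas phase, unless something else is named, and a barrier is counted from the separated molecules.

What is open? What does the dispersion term do to the barrier at the geometry's own level? What does the change to M06-2X/def2-TZVP do to it? And how high is the barrier at each of the three levels?

The shifts come before the barriers. For the dispersion term the calculation finds that at B3LYP-D3(BJ)/def2-SVP, in electronic energy, the D3(BJ) dispersion term lowers the barrier, counted from the separated molecules, by 6.3 kcal/mol. For the other level, set against B3LYP-D3(BJ)/def2-SVP, M06-2X/def2-TZVP//B3LYP-D3(BJ)/def2-SVP raises the barrier, counted from the separated molecules, by 6.1 kcal/mol, both in electronic energy in the gas phase.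

As for the barriers themselves, the barrier in electronic energy above the separated molecules in the gas phase, always with the saddle point and the minima on both sides as optimised at B3LYP-D3(BJ)/def2-SVP, comes to 33.1 kcal/mol at B3LYP-D3(BJ)/def2-SVP, 39.4 kcal/mol at B3LYP/def2-SVP and 39.2 kcal/mol at M06-2X/def2-TZVP.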